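We start at the reactant end of the path, with the two partners side by side on the board and each bond just as it is drawn. The whole change we want to follow is `CC(C)/[CH:3]=[N+:1](/C)[CH2-:5].CS[C:4]#[CH:6]>>CS[C:4]1=[CH:6][CH2:5][N:1](C)[C@H:3]1C(C)C`. As drawn, from left to right, this step is a 1,3-dipolar cycloaddition of an azomethine ylide to an alkyne.

Let us take the left-hand molecule alone, `CC(C)/[CH:3]=[N+:1](/C)[CH2-:5]`. N1 carries the formal positive charge and a methyl group. It is joined by a double bond to C3, which holds one hydrogen and the isopropyl group, and by a single bond to C5, a methylene end with the formal negative charge. Now the other molecule, `CS[C:4]#[CH:6]`. C4 and C6 share the triple bond; C4 carries a sulfur atom with its methyl group, and C6 carries one hydrogen.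

On the right of the arrow we have `CS[C:4]1=[CH:6][CH2:5][N:1](C)[C@H:3]1C(C)C`, which holds a five-membered ring with one nitrogen in it. We pair the atoms by their labels, and two new bonds appear: C3-C4 forms and C5-C6 forms. C3-N1 drops to a single bond. C4 and C6 stand joined by a double bond on this side of the arrow. As drawn, C5-N1 is a single bond on both sides, and the formal charges on N1 and C5 are gone on the right.

On what footing do our numbers stand? The level is B3LYP-D3(BJ)/def2-SVP in the gas phase, the energies are given in electronic energy and a barrier is counted from the complex of the two partners, unless something else is named. The charges are IAO charges and the bond orders are of Wiberg's kind, in the IAO basis.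

Along the path, the pairs to watch are C3 with C4 and C5 with C6. Once 1% of the stretch of the path in which the bonds change lies behind, the electronic energy at B3LYP-D3(BJ)/def2-SVP in the gas phase has come to 1.1 kcal/mol above the complex of the two partners; C3-C4 measures 2.84 Å (bond order 0.07), C5-C6 measures 2.72 Å (0.11).

Where on this stretch does the transition state lie? The transition state is reached at 19% of the stretch of the path in which the bonds change.

And how high does it stand? The calculation gives a barrier of 1.9 kcal/mol in electronic energy above the complex of the two partners at B3LYP-D3(BJ)/def2-SVP in the gas phase. Next to it we write a barrier of 2.9 kcal/mol in electronic energy above the complex of the two partners at ωB97M-V/def2-TZVP//B3LYP-D3(BJ)/def2-SVP in the gas phase.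

How far have the two forming bonds come there, judged by their bond orders? Early or late is judged here by the bond orders: on average the two forming bonds have come 15% of their way at the transition state (early under 40%, late over 60%), which makes it early; the place on the way, in per cent of the stretch, is a second measure.

The path has a single stage.

We turn back to C3-C4 and C5-C6 on the board. Once 97% of the stretch of the path in which the bonds change lies behind, the electronic energy at B3LYP-D3(BJ)/def2-SVP in the gas phase has come to 57.9 kcal/mol below the complex of the two partners; C3-C4 measures 1.70 Å (bond order 0.89), C5-C6 measures 1.55 Å (0.98).

The point at 97% of that stretch is not the path's end: its energy stands 19.3 kcal/mol above the minimum at the product end of the path. The step has a -77.2 kcal/mol reaction energy in electronic energy between the minima at the two ends of the path at B3LYP-D3(BJ)/def2-SVP in the gas phase.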